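Here is the step on the board, `COC(=O)[C@H]1[C@@H](S(C)(=O)=O)[C@H:3]2[CH:9]=[N:4][C@:1]1(C)[N:7]=[N:8]2>>COC(=O)[C@H]1[C@@H](S(C)(=O)=O)[CH:3]=[CH:9][N:4]=[C:1]1C.[N:8]#[N:7]`, and we begin with the bonds that have to break: C1-N7 and N8-C3. As drawn, no new bond forms between separate atoms. These two bonds tie N7 and N8 to the bridgeheads C1 and C3. Once both are gone, N7 and N8 leave as dinitrogen, `N#N`. What stays behind is `COC(=O)[C@@H]1[C:1](C)=[N:4][CH:9]=[CH:3][C@@H]1S(C)(=O)=O`, a six-membered ring with one nitrogen in it. Now let us look at what happens inside that ring. C9-N4 drops to a single bond. C1-N4 rises to a double bond, and C3-C9 rises to a double bond as well.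

As drawn, from left to right, this step is a retro-Diels-Alder loss of dinitrogen from the bicyclic adduct of an azine and an alkene.

So we have one saddle point between these two ends. How high does it stand? And if a colleague at the back asks for the barrier, which number do we write down, given that one saddle point can carry several?

Let us fix our terms: energies are given in electronic energy at ωB97M-V/def2-TZVP//B3LYP-D3(BJ)/def2-SVP in the gas phase, unless something else is named, and a barrier is counted from the reactant at its lowest located minimum. For this loss of dinitrogen, the calculation gives a barrier in electronic energy above the reactant at its lowest located minimum at ωB97M-V/def2-TZVP//B3LYP-D3(BJ)/def2-SVP in the gas phase that comes to 8.6 kcal/mol.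

Now we keep the structures as they are and change only the way their energies are evaluated. With the saddle point and the minima on both sides kept as optimised at B3LYP-D3(BJ)/def2-SVP, the barrier in electronic energy above the reactant at its lowest located minimum in the gas phase comes to 5.2 kcal/mol at B3LYP-D3(BJ)/def2-SVP, 4.6 kcal/mol at B3LYP/6-31G(d), 7.7 kcal/mol at PBE0-D3(BJ)/def2-TZVP and 8.6 kcal/mol at ωB97M-V/def2-TZVP. We can take the comparisons one at a time, and we start on the left of the board. Set against B3LYP-D3(BJ)/def2-SVP, B3LYP/6-31G(d)//B3LYP-D3(BJ)/def2-SVP moves the barrier, counted from the reactant at its lowest located minimum, by 0.6 kcal/mol, which counts as about the same, both in electronic energy in the gas phase. Then we turn to the second comparison. Set against B3LYP-D3(BJ)/def2-SVP, PBE0-D3(BJ)/def2-TZVP//B3LYP-D3(BJ)/def2-SVP raises the barrier, counted from the reactant at its lowest located minimum, by 2.5 kcal/mol, both in electronic energy in the gas phase.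

Where does the step lead? At the end of the path we have the ring and the dinitrogen.

The step shows a -39.8 kcal/mol reaction energy in electronic energy between the minima at the two ends of the path at B3LYP-D3(BJ)/def2-SVP in the gas phase.

The step ends with a -40.7 kcal/mol reaction energy in electronic energy between the minima at the two ends of the path at ωB97M-V/def2-TZVP//B3LYP-D3(BJ)/def2-SVP in the gas phase.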